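`C[C:5](C)([CH2:2]C#N)[N+:8](C)(C)[O-:4]>>C[C:5](C)=[CH:2]C#N.C[N:8](C)[OH:4]`

`C[C:5](C)([CH2:2]CC#N)[N+:8](C)(C)[O-:4]>>C[C:5](C)=[CH:2]CC#N.C[N:8](C)[OH:4]`

As drawn, from left to right, either reaction is a Cope elimination.

One thing changes between the two drawings: the group on C2. In the cyano member a cyano group is bonded directly to C2. In the cyanomethyl member the cyano group hangs on a methylene, and that methylene is bonded to C2. The rest of the skeleton is shared.

Each starting molecule is a tertiary amine oxide. N8 carries the positive charge, two methyl groups and O4, which carries the negative charge. N8 is also bonded to C5, a carbon with two methyl groups of its own, and C5 is bonded to C2, which holds H2.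

In both members H2-O4 forms, H2-C2 breaks, C5-N8 breaks, and C2-C5 rises to a double bond. The changed group therefore sits on an atom that loses a bond, C2, and next to C5.

Two molecules come out of each reaction. One is dimethylhydroxylamine, identical for both members, with the former H2 now on O4. The other is an alkene: in the cyano member the cyano group stands directly on the double bond, and in the cyanomethyl member the methylene stands between the two.

The numbers compared are barriers at B3LYP-D3(BJ)/def2-SVP in the gas phase; each structure is optimised at B3LYP-D3(BJ)/def2-SVP, and the harmonic frequencies are computed on it at the same level; either member's barrier starts from the reactant at its lowest located minimum; no lower barrier is named where the two lie within 1.0 kcal/mol; to get the zero-point-corrected energy, the harmonic vibrations' zero-point energy is added to the electronic energy.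

In electronic energy one finds a barrier of 10.9 kcal/mol for the cyano member and of 15.5 kcal/mol for the cyanomethyl member; between the two lies a gap of 4.6 kcal/mol, the cyano member being the lower.

For the cyano member the barrier in the zero-point-corrected energy is 7.3 kcal/mol, for the cyanomethyl member it is 11.5 kcal/mol: the cyano member has the lower barrier, by 4.2 kcal/mol.

Between electronic energy and the zero-point-corrected energy the two barriers move by -3.6 kcal/mol (the cyano member) and -4.0 kcal/mol (the cyanomethyl member); with its sign, as the cyanomethyl member's barrier less the cyano member's, the gap reads +4.6 kcal/mol and then +4.2 kcal/mol: a move of 0.4 kcal/mol.

Among 65 counted pairs that 82 reactions of the class form, barriers move by 4.3 kcal/mol in the median, gaps by 0.4 kcal/mol, each taken without its sign; in eight of ten pairs the gap moves by 0.7 kcal/mol at most; the order that is called in electronic energy, in 57 pairs, stands in the zero-point-corrected energy in 56, is turned round in none and is too close to call in 1; this pair is among those counted.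

With a further pair of the class in view, the gap in the zero-point-corrected energy is usually found within 0.7 kcal/mol of the gap in electronic energy; the barriers themselves move at least twice as far: 4.3 kcal/mol in the median against 0.4 kcal/mol; what is counted is what the change of the kind of energy does to a pair's gap, not the error of the harmonic treatment.

This pair's gap moves by 0.4 kcal/mol, within the allowance of 0.7 kcal/mol; the order of the two holds, with the cyano member the lower in electronic energy as in the zero-point-corrected energy.

How often such an estimate holds was counted on some computed cases of the class; for further cases it may hold less often.

The electronic barriers are better taken from ωB97M-V/def2-TZVP, which on the same geometries gives 17.2 kcal/mol for the cyano member and 25.7 kcal/mol for the cyanomethyl member.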